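Look first at the groups around the reacting atoms in `C[B:1](C)[O:7][CH:9]=[CH2:3].C[C@H](C(F)(F)F)[CH:6]=[O:4]>>C[C@H](C(F)(F)F)[C@@H:6]([CH2:3][CH:9]=[O:7])[O:4][B:1](C)C`. The step drawn here, read from left to right, is an aldol addition of a boron enolate to an aldehyde over a ring of six in which boron passes from the enolate's oxygen to the aldehyde's. On the left stand two molecules. One is the boron enolate: B1 carries two methyl groups and is bonded to O7, O7 sits on C9, and C9 is double-bonded to C3, a methylene end with only hydrogens on it. The other is the aldehyde, with C6 double-bonded to O4 and one hydrogen on C6. The carbon next to C6 is a stereocentre bearing a methyl group and a trifluoromethyl group. On the right stands one molecule. C3-C6 is the new carbon-carbon bond, joining the methylene end of the enolate to the aldehyde carbon. B1-O4 forms as well, and O7-B1 breaks, which puts boron on the former aldehyde oxygen. C9-O7 rises to a double bond, giving a new aldehyde group at C9, and C3-C9 drops to a single bond. O4-C6 drops to a single bond too. C3 is now a methylene link between C6 and C9. C6 now has four different groups on it and is a new stereocentre, drawn with one fixed configuration, right beside the stereocentre that carries the trifluoromethyl group. Each reaction energy is the difference between the separate, relaxed molecules of the two sides: what the product side has, less what the reactant side has; geometries, harmonic frequencies and energies are all computed at B3LYP-D3(BJ)/def2-SVP in the gas phase; throughout this class two molecules become one; free energies are for ideal gases at 298.15 K, each species at 1 atm; the entropy term of a correction is minus that temperature times the change of entropy, so a loss of entropy gives it a plus sign. For this step the calculation gives a reaction energy of -31.0 kcal/mol in electronic energy and of -14.3 kcal/mol in free energy: its correction is +16.7 kcal/mol. +14.0 kcal/mol is the entropy term by itself: two freely moving molecules have become one, which trades translation and rotation for vibration; the rest of the correction, +2.7 kcal/mol, is zero-point energy and thermal enthalpy. Class aside, over 30,148 computed steps in which two molecules become one, none larger than 28 non-hydrogen atoms, +18.1 kcal/mol is the median correction, and from +16.0 kcal/mol to +19.8 kcal/mol lie four in five; for a similar step of a class not counted here the rule by the count of molecules says: add 18.1 kcal/mol to its electronic reaction energy; margin 2.1 kcal/mol. The margin is too narrow for some kinds of joining, though, whose correction is only about 15 kcal/mol. In this one class 70 steps are counted: median correction +16.3 kcal/mol, four fifths of them between +15.0 kcal/mol and +16.9 kcal/mol; this step lies inside that range. To estimate the reaction energy in free energy of a further step of this class, add 16.3 kcal/mol to its electronic reaction energy and allow a margin of 1.3 kcal/mol, that range's farthest reach from its median, which covers at least four in five of the counted steps; a margin here is on the correction alone, not on the reaction energy's own accuracy. This step by the count of molecules: -12.9 kcal/mol, against -14.3 kcal/mol from the calculation, a gap of 1.4 kcal/mol, inside the count's margin of 2.1 kcal/mol. With the class's median instead, -31.0 kcal/mol plus 16.3 kcal/mol makes -14.7 kcal/mol, 0.4 kcal/mol away from the computed -14.3 kcal/mol, inside the class's margin of 1.3 kcal/mol; the nearer estimate is the class's.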